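`[Cl:1][C:6][Cl:7].FC(F)(F)OC[C:3]#[CH:4]`

Both reactions of this pair join dichlorocarbene, `[Cl:1][C:6][Cl:7]`, to a terminal alkyne. The carbene carbon C6 carries Cl1 and Cl7. In each alkyne, C4 carries a hydrogen and C3 carries a methylene, and that methylene bears the one group that differs. In `[CH:4]#[C:3]COC(F)(F)F` the group is trifluoromethoxy, and in `[CH:4]#[C:3]CC(F)F` it is difluoromethyl. The change thus sits further off than the reacting atoms and their neighbours. In each reaction C6-C4 and C6-C3 form in the same step, and C3 and C4 stay joined by a double bond in the product.

From the structures the forecaster reasoned that the carbene would act as the electrophile and the alkyne as the nucleophile. The barrier should then depend on how much electron density the triple bond keeps. Both groups were expected to withdraw density inductively, and neither should conjugate with the triple bond across the saturated methylene. The forecaster judged the trifluoromethoxy group to be the stronger inductive acceptor. That pull should make its alkyne a slightly poorer nucleophile and give it the slightly greater barrier. The intervening methylene was expected to blunt the difference between the groups. The ether oxygen might also offer its lone pairs to C6 in a weak contact. The forecaster concluded that the two barriers would be effectively the same, and it expected the difluoromethyl member to have the marginally lower one.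

Energies are given in electronic energy at ωB97M-V/def2-TZVP//B3LYP-D3(BJ)/def2-SVP in the gas phase, unless something else is named, and a barrier is counted from the separated molecules. The blind forecast that the two barriers would come out about the same does not hold: the barrier in electronic energy above the separated molecules at ωB97M-V/def2-TZVP//B3LYP-D3(BJ)/def2-SVP in the gas phase for the difluoromethyl member, 3.7 kcal/mol, is lower than that for the trifluoromethoxy member, 5.3 kcal/mol. As for the size of the separation, the blind forecast of 0.5 kcal/mol for the gap between the two barriers in electronic energy above the separated molecules at ωB97M-V/def2-TZVP//B3LYP-D3(BJ)/def2-SVP in the gas phase came out 1.1 kcal/mol too small. Read from one member to the other, the barrier in electronic energy above the separated molecules at ωB97M-V/def2-TZVP//B3LYP-D3(BJ)/def2-SVP in the gas phase of the trifluoromethoxy member lies 1.6 kcal/mol above that of the difluoromethyl member.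

The two transition states come next. Bond orders are Wiberg bond orders in the IAO basis and charges are IAO charges, at B3LYP-D3(BJ)/def2-SVP. The transition state is early in both members. The varied group stands on the methylene attached to C3. The next bond to ask about is C6-C3. The two members are about the same in the C6-C3 distance, the charge on C6 and the charge on C4, all at the transition state. The terminal carbon C4 is the other end of the triple bond, and its new bond is C6-C4. C6-C4 at the transition state of the trifluoromethoxy member, 2.60 Å, is longer than that bond at the transition state of the difluoromethyl member, 2.56 Å. Within the trifluoromethoxy member, C6-C3 at the transition state of the trifluoromethoxy member, 2.11 Å, is shorter than C6-C4, 2.60 Å. Within the difluoromethyl member, C6-C4 at the transition state of the difluoromethyl member, 2.56 Å, is longer than C6-C3, 2.10 Å. On the progress of the two new bonds, C6-C3 and C6-C4 are about equally far along at the transition state of the trifluoromethoxy member, and C6-C3 and C6-C4 are about equally far along at the transition state of the difluoromethyl member. At C3, the atom joined to the methylene, the charge on C3 at the transition state of the trifluoromethoxy member, 0.01 e, is more negative than that at the transition state of the difluoromethyl member, 0.04 e.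

The step ends in `FC(F)(F)OC[C:3]1=[CH:4][C:6]1([Cl:1])[Cl:7]` or `FC(F)C[C:3]1=[CH:4][C:6]1([Cl:1])[Cl:7]`, with C6 bonded to both C3 and C4. The trifluoromethoxy member ends with a reaction energy for the trifluoromethoxy member of -67.3 kcal/mol in electronic energy between the separate, relaxed molecules of the two sides at ωB97M-V/def2-TZVP//B3LYP-D3(BJ)/def2-SVP in the gas phase. The difluoromethyl member ends with a reaction energy for the difluoromethyl member of -66.3 kcal/mol in electronic energy between the separate, relaxed molecules of the two sides at ωB97M-V/def2-TZVP//B3LYP-D3(BJ)/def2-SVP in the gas phase. One comparison remains for the same pair: the barrier in electronic energy above the separated molecules at B3LYP-D3(BJ)/def2-SVP in the gas phase for the trifluoromethoxy member, -0.5 kcal/mol, is higher than that for the difluoromethyl member, -1.9 kcal/mol.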